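How high is the barrier on this step? We turn to the drawing, a ring ketone beside an iridium complex: `CO[C@@H]1C[C@H]([OH:1])C[C:6](=[O:2])[C@H]1OCc1ccccc1.[IrH+:3]<-1<-2<-3<-4<-5(<-[c]6([c-]4(C)[c]1([c]2([c]63C)C)C)C)[O:7]CC[NH:8]5C>>CO[C@@H]1C[C@H]([OH:1])C[C@@H:6]([OH:2])[C@H]1OCc1ccccc1.[Ir+:3]<-1<-2<-3<-45([N:8](CC[O:7]5)C)<-[c]5([c]4([c]1(C)[c-]2(C)[c]53C)C)C`. What happens here is the reduction of a carbonyl group by an iridium hydride and the amine bound beside it. In the drawing C6-H3 and O2-H8 form, and Ir3-H3 and N8-H8 break. The energies and coordinates were taken from OrbMol v2, a neural network potential. On the metal we read the hydride H3, and N8 carries H8 and a methyl group, with a chain of methylene groups running from N8 to O7. The ligands of Ir3 at the start include pentamethylcyclopentadienyl and an amino alkoxide. The whole is neutral, as the charges drawn on the metal and on its ring cancel. The partner is a carbocycle: the ketone C6-O2 has a benzyloxy group on the ring carbon next to it, and the same ring carries a methoxy group and a hydroxyl group holding H1. The two molecules make up a single complex at the start and at the end.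

The forecaster had the drawing, the kind of step, the method and a note on the starting form, and no number. The forecaster took the pentamethylcyclopentadienyl ring for an electron-rich donor that made the hydride on Ir3 strongly hydridic, and saw H8 on N8 held next to it by the chelate. The forecaster therefore expected an outer-sphere path in which H3 went to C6 while H8 went to O2, with the ketone never touching the metal. It assumed that the starting form was a hydrogen-bonded pair with O2 already held by H8, which in the gas phase removed much of the cost of bringing the partners together, and it judged the barrier moderate. The unconjugated ketone and the mildly withdrawing benzyloxy and methoxy groups helped hydride delivery, it reasoned, though the benzyloxy group beside C6 added some crowding. It weighed the gain of turning a carbonyl into an alcohol, along with donation from the new amido N8 and from O7 to the metal, against the loss of the metal-hydride and nitrogen-hydrogen bonds, and settled on a mildly uphill step. For the saddle it pictured a concerted but asynchronous passage, with hydride transfer leading, proton transfer following and H3 roughly midway.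

OrbMol v2 approximates ωB97M-V/def2-TZVPD, and a small network taught at that level on similar steps corrected its electronic energies. Zero-point energy is not part of the electronic energies, while a hydrogen moves in this step. Gas-phase electronic energy is meant, counted from the first minimum. We find a 19.3 kcal/mol barrier. The barrier is counted from one conformer and arrangement of the partners, and a lower one may exist. The forecast of 10.0 kcal/mol for the barrier came out 9.3 kcal/mol too low. The end lies 3.4 kcal/mol above the start. On end minus start the forecaster offered 4.0 kcal/mol, which is 0.6 kcal/mol too high. The profile then holds a barrier that comes to 15.9 kcal/mol for the way back.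

Now we go to the atoms. At the transition state the hydride lies nearer to carbon than to the metal but still bridges both, and the proton is on the move. We follow the hydride first. Ir3-H3 passes from 1.58 Å in the starting form to 1.92 Å at the top of the barrier. On Ir3-H3 at the saddle the forecaster said 1.74 Å, which is 0.18 Å too short. C6-H3 goes from 1.22 Å at the top of the barrier to 1.10 Å in the final form. The guess for C6-H3 at the transition state, 1.50 Å, came out 0.28 Å too long. The proton comes next. N8-H8 is 1.02 Å in the starting form and 1.19 Å at the top of the barrier. The saddle-point length of O2-H8 is left out, as the method fixes it less well. O2-H8 is 0.97 Å in the final form. The carbonyl itself comes after that. At the top of the barrier O2-C6 measures 1.33 Å; it is 1.21 Å in the starting form and 1.42 Å in the final form. We now look at the chelate. At the top of the barrier Ir3-N8 reads 2.10 Å; it is 2.16 Å in the starting form and 1.92 Å in the final form. In the starting form Ir3-O7 is 2.08 Å, at the top of the barrier 2.02 Å, in the final form 2.01 Å. The transfer angles complete the picture. The angle Ir3-H3-C6 measures 152° at the top of the barrier, and the angle N8-H8-O2 measures 167° at the top of the barrier. We finish with the hydroxyl group of the ring. The contact H1···O7 is 1.7 Å in the starting form, 1.8 Å at the top of the barrier and 1.8 Å in the final form. The earlier and later steps of the cycle were not computed.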